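The forecaster could see the structures and the bonds that change, and nothing of what the calculation had found. The step is drawn as `[H]/N=[C:2](/C)[CH2:5]/[CH:4]=[CH:8]/C>>[H]/N=[C:2](/C)[C@H:8](C)[CH:4]=[CH2:5]`.

What do the structures show? C2, the imine carbon, is bonded to the methylene carbon C5 on the left and to C8, the alkene carbon bearing a methyl group, on the right. The C5-C2 bond breaks and the new C2-C8 bond forms. C4-C5 rises to a double bond and C4-C8 drops to a single bond. The nitrogen and the methyl group on C2 stay as drawn.

What could be reasoned from this alone? The forecaster reasoned that no low-lying concerted route was open to a shift of C2 across the three-carbon unit. It pictured a stretched arrangement with C2 roughly equidistant from C5 and C8. Both fragments should have substantial radical character there. The imine group on C2 should help a little, and the methyl group on C8 should steady the three-carbon fragment slightly. The forecaster judged that neither effect would be large. It concluded that the barrier should lie in the usual range for thermal shifts of carbon, reduced somewhat by the imine. The forecaster judged the two ends of the step to be close in energy. It expected a central transition state, with C5-C2 and C2-C8 both long and alike in length. The breaking bond was expected to be marginally the longer of the two, given a slightly less stable product and the methyl group on C8.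

How high is the climb? The level is B3LYP-D3(BJ)/def2-SVP in the gas phase and the energies are given in electronic energy, unless something else is named; a barrier is counted from the minimum at the reactant end of the path. The calculation arrives at a barrier in electronic energy above the minimum at the reactant end of the path at ωB97M-V/def2-TZVP//B3LYP-D3(BJ)/def2-SVP in the gas phase that comes to 81.4 kcal/mol. Next stands a barrier in electronic energy above the minimum at the reactant end of the path at M06-2X/def2-TZVP//B3LYP-D3(BJ)/def2-SVP in the gas phase that comes to 78.3 kcal/mol. Last comes a barrier in electronic energy above the minimum at the reactant end of the path at B3LYP-D3(BJ)/def2-SVP in the gas phase that comes to 75.9 kcal/mol. The blind forecast of 47.0 kcal/mol for the barrier in electronic energy above the minimum at the reactant end of the path at B3LYP-D3(BJ)/def2-SVP in the gas phase lies 28.9 kcal/mol under the calculated value.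

How far apart are the two ends? Between them stands a 2.4 kcal/mol reaction energy in electronic energy between the minima at the two ends of the path at B3LYP-D3(BJ)/def2-SVP in the gas phase.

What do the two changing bonds look like at the top of the climb? The breaking side has C5-C2 measuring 1.53 Å at the reactant end of the path and C5-C2 measuring 2.17 Å at the transition state. The forecast of 2.25 Å for C5-C2 is 0.08 Å longer than the calculated value and counts as a hit. On the forming side the calculation has C2-C8 measuring 1.54 Å at the product end of the path and C2-C8 measuring 2.17 Å at the transition state. The forecast of 2.20 Å for C2-C8 is 0.03 Å longer than the calculated value and counts as a hit. Side by side, C2-C8 at the transition state, 2.17 Å, and C5-C2, 2.17 Å, are about the same.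

What motion carries the atoms over the top? The optimised structure has a single imaginary frequency of 493i cm-1. Of the stretching of the two forming and breaking bonds in the imaginary mode, C2-C8 makes up 46%. Of the stretching of the two forming and breaking bonds in the imaginary mode, C5-C2 makes up 54%.

Charges are IAO charges and bond orders are Wiberg bond orders in the IAO basis. Where does the charge sit? On C2 the calculation has a charge of 0.20 e on C2 at the reactant end of the path and a charge of 0.26 e on C2 at the transition state. C5 carries a charge of -0.27 e on C5 at the reactant end of the path and a charge of -0.37 e on C5 at the transition state. C8 carries a charge of -0.12 e on C8 at the reactant end of the path and a charge of -0.19 e on C8 at the transition state.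

How far has each bond come? The two bonds to the moving carbon show C2-C8 with a bond order of 0.27 and C5-C2 with a bond order of 0.29. The chain of three carbons shows C5-C4 with a bond order of 1.23 and C4-C8 with a bond order of 1.22. C2-C8 has made 26% of its change in bond order. C5-C2 has made 72% of its change in bond order. At the transition state, C2-C8 is less advanced than C5-C2. Along the path C5-C2 changes before C2-C8, and the path runs in one stage. The two forming and breaking bonds have made 49% of their change in bond order on average at the transition state. The blind forecast that the transition state would be central holds: this is a central transition state.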